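In `O=[C:1]=[CH:5]Cl.CO[C:8](C)=[C:2]=O>>CO[C@@:8]1(C)[C:1](=O)[C@H:5](Cl)[C:2]1=O`, what has to happen between these two ketenes for a ring to close, and how high is the barrier?

C5-C2 forms and C1-C8 forms, while C5-C1 drops to a single bond and C8-C2 drops to a single bond; those four changes are the whole step. Take the partners one at a time. In the chlorinated molecule, `O=[C:1]=[CH:5]Cl`, C1 carries a double bond to oxygen and a double bond to C5, and C5 bears chlorine and one hydrogen. In the other molecule, `CO[C:8](C)=[C:2]=O`, C2 carries a double bond to oxygen and a double bond to C8, and C8 bears a methoxy group and a methyl group. Each molecule thus brings one carbon-carbon double bond, and those two are the bonds that change their order. The carbon-oxygen double bonds stand in the drawing on both sides: C1 keeps its oxygen, and C2 keeps its oxygen.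

Now trace the connections. The new bond C5-C2 joins the chlorine-bearing carbon to the carbonyl carbon of the methoxy partner, and the new bond C1-C8 joins the carbonyl carbon of the chlorine partner to the carbon with the methoxy and methyl groups. In each new bond, one end is a carbonyl carbon and the other end is a carbon with substituents. Read around the product, `CO[C@:8]1(C)[C:2](=O)[C@@H:5](Cl)[C:1]1=O`, and the ring runs C8, C1, C5, C2 and back to C8, four ring atoms in all. C1 and C2 are bonded to each other nowhere in this ring, and neither are C5 and C8. C5 keeps its hydrogen and its chlorine, and C8 now has four single bonds, to the methoxy oxygen, the methyl carbon, C1 and C2.

How high is the barrier to this ring closure, and how far does it differ from one setting to the next?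

Each number in a solvent rests on single points at the gas-phase geometries, in electronic energy at B3LYP-D3(BJ)/def2-SVP, and is set against the gas phase; the barrier is counted from the complex of the two partners; up to 0.5 kcal/mol counts as about the same. The calculation finds a barrier of 11.9 kcal/mol in the gas phase. In the conductor-like model acetonitrile lowers the barrier by 5.5 kcal/mol and toluene lowers it by 2.9 kcal/mol. In SMD acetonitrile lowers the barrier by 5.4 kcal/mol and toluene lowers it by 2.6 kcal/mol. Which of the two continuum models is used, the conductor-like one or SMD, moves the barrier by no more than 0.5 kcal/mol for either solvent. By charge is meant the IAO charge. The labelled atoms as drawn are C1 and C2, each double-bonded to oxygen, C5, bearing chlorine, and C8, bearing the methoxy and methyl groups; at them C5-C2 forms, C1-C8 forms, C5-C1 drops to a single bond and C8-C2 drops to a single bond. At the transition state the labelled atoms bear 0.18 e less charge, signs aside, than at the reactant end of the path. Of every 100 steps computed alike whose labelled atoms bear over 0.10 e less charge, signs aside, at the transition state, acetonitrile in the conductor-like model lowers the barrier in 31, leaves it about the same in 37 and raises it in 32: this step is one of the 31 with the lower barrier; in SMD acetonitrile lowers this step's barrier.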